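Notes to self on one step: `C/[CH:7]=[CH:2]/[CH:5]=[CH2:9].O=[N+]([O-])/[CH:6]=[CH:3]/C(F)(F)F>>C[C@H:7]1[CH:2]=[CH:5][CH2:9][C@H:6]([N+](=O)[O-])[C@H:3]1C(F)(F)F`.

The forecaster thought first of the two groups on the alkene carbons C6 and C3. It reasoned that the nitro group and the trifluoromethyl group should both withdraw electron density, so the alkene should be strongly activated. The forecaster expected a polarized step with uneven formation of the two new bonds. The forecaster mistook C6 for the more electrophilic end of the alkene, which in this nitroalkene is C3, and took C9 to be the more nucleophilic end of the other molecule. On that premise, the C9-C6 bond should be the shorter and more developed one at the transition state. The forecaster reasoned that the link from methyl-bearing C7 to trifluoromethyl-bearing C3 should lag and stay noticeably longer. The forecaster expected activation by the nitro group to lower the barrier and the substituents near the new bonds to raise it. Overall the forecaster judged that the transition state would be central.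

As drawn, from left to right, this step is a Diels-Alder reaction.

Partner A is `[CH2:9]=[CH:5]/[CH:2]=[CH:7]/C`, which bears C2, C5, C7 and C9, and partner B is `O=[N+]([O-])/[CH:6]=[CH:3]/C(F)(F)F`, which bears C3 and C6. C7 bears the methyl group and C9 is the methylene end; C6 bears the nitro group and C3 bears the trifluoromethyl group. As drawn, C9-C6 and C7-C3 form, C5-C2 rises to a double bond, and C9-C5, C2-C7 and C6-C3 each drop to a single bond. The product has a six-membered ring.

The calculation locates a saddle point with a single imaginary frequency of 409i cm-1, and the path runs in one stage. This is the exo transition state, and its reacting atoms form a ring of six.

Geometry comes next, beginning with the bond to C6. The optimised structure has C9-C6 measuring 2.34 Å at the transition state. The forecast of 2.12 Å for C9-C6 is 0.22 Å shorter than the calculated value. On to the other new bond, where the same structure has C7-C3 measuring 2.21 Å. The forecast of 2.50 Å for C7-C3 is 0.29 Å longer than the calculated value. For scale, the path closes with C9-C6 measuring 1.54 Å at the product end of the path and C7-C3 measuring 1.56 Å.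

Charges are IAO charges and bond orders are Wiberg bond orders in the IAO basis, at B3LYP-D3(BJ)/def2-SVP. How far have the new bonds come? The saddle point carries a bond order of 0.29 for C9-C6 at the transition state and a bond order of 0.36 for C7-C3. The forecast that C9-C6 would be the shorter and more developed bond does not hold: C7-C3 leads on both measures. The two forming bonds have made 32% of their change in bond order on average. The blind forecast that the transition state would be central does not hold: this is an early transition state.

The old framework of partner A holds a bond order of 1.36 for C5-C2 at the transition state, a bond order of 1.56 for C9-C5 and a bond order of 1.46 for C2-C7. Partner B has a bond order of 1.45 for C6-C3.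

Now the flow of charge between the molecules: partner A has given up 0.21 e of charge at the transition state, and partner B has taken up 0.21 e of charge at the transition state. On the orbital side, the calculation pairs the HOMO of partner A at -6.2 eV at B3LYP-D3(BJ)/def2-SVP with the LUMO of partner B at -3.3 eV at B3LYP-D3(BJ)/def2-SVP. The gap from the HOMO of partner A to the LUMO of partner B at B3LYP-D3(BJ)/def2-SVP, 2.9 eV, is smaller than the gap from the HOMO of partner B to the LUMO of partner A at B3LYP-D3(BJ)/def2-SVP, 7.9 eV.

Energies now. The setting, unless another is named: electronic energy, ωB97M-V/def2-TZVP//B3LYP-D3(BJ)/def2-SVP, the gas phase, with a barrier measured from the separated molecules. Between the two sides of the step lies a -51.4 kcal/mol reaction energy in electronic energy between the separate, relaxed molecules of the two sides at ωB97M-V/def2-TZVP//B3LYP-D3(BJ)/def2-SVP in the gas phase.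

What does it cost to bend the partners into place? The electronic distortion energy of partner B at B3LYP-D3(BJ)/def2-SVP in the gas phase, 12.6 kcal/mol, is smaller than that of partner A, 17.5 kcal/mol. The 17.5 kcal/mol of electronic energy to distort partner A, the 12.6 kcal/mol of electronic energy to distort partner B and the electronic interaction energy of -25.7 kcal/mol between them add up to the barrier of 4.4 kcal/mol in electronic energy above the separated molecules at B3LYP-D3(BJ)/def2-SVP in the gas phase.

The closing figure for this step is a barrier that comes to 12.0 kcal/mol in electronic energy above the separated molecules at ωB97M-V/def2-TZVP//B3LYP-D3(BJ)/def2-SVP in the gas phase. The blind forecast of 14.0 kcal/mol for the barrier in electronic energy above the separated molecules at ωB97M-V/def2-TZVP//B3LYP-D3(BJ)/def2-SVP in the gas phase lies 2.0 kcal/mol over the calculated value and counts as a hit.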